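Student: Which bonds change when this open chain closes, and what does the step's barrier come to?

Tutor: Take the reaction as drawn: `C/[C:4](O)=[CH:7]/[C:5](O)=[C:3](N)N>>C[C:4]1(O)[C:3](N)(N)[C:5](O)=[CH:7]1`. This step is classed by the bonds that change in it: a carbon-carbon bond forms, a carbon-carbon single bond becomes a double bond and two carbon-carbon double bonds become single bonds; the other members are steps that start from one molecule, taken from a public data set and computed anew, that share this pattern. Membership goes by the changing bonds and by which of them share an atom, not by what else the molecule bears; the largest member has 10 non-hydrogen atoms.

Now read the reactant, starting with the groups on the reacting atoms. It is an open chain of four carbons in the sequence C4, C7, C5, C3, with double bonds at C4-C7 and C5-C3 and a single bond at C5-C7 between them. The chain end C3 bears two amino groups. The other chain end, C4, bears a hydroxyl group and a methyl group. Of the two inner atoms, C5 bears a hydroxyl group and C7 bears one hydrogen.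

The two chain ends are the atoms that join: C3-C4 forms, a new carbon-carbon single bond. C5-C3 drops to a single bond, and so does C4-C7. C5-C7 rises to a double bond. What is new in the product is a four-membered carbon ring whose one double bond is C5-C7. Within that ring, C3 and C4 each now bear four single bonds to non-hydrogen atoms.

The two barriers are taken from the minimum at the reactant end of the path; one level serves throughout, B3LYP-D3(BJ)/def2-SVP in the gas phase, for geometries and harmonic frequencies too; in this class one molecule passes through the saddle point. The energy that vibrations keep at absolute zero, the zero-point energy, differs between starting point and saddle point: that difference is added to the electronic barrier. This step's barrier is 49.4 kcal/mol in electronic energy and 47.8 kcal/mol with zero-point energy: a correction of -1.6 kcal/mol. In the 344 steps counted for this class the median correction is -1.3 kcal/mol, four in five from -1.8 kcal/mol to -0.8 kcal/mol; this step's correction lies inside that range. With only the electronic barrier of a further step in hand: take off 1.3 kcal/mol, keep 0.5 kcal/mol as margin; at least four of five counted steps lay inside. What the median correction gives here, 48.1 kcal/mol, misses the computed 47.8 kcal/mol by 0.3 kcal/mol: inside the margin.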